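`c1coc([C:1](=[CH2:8])/[CH:7]=[CH:10]\[CH:5]=[CH:11]/[CH3:4])n1`

Which groups sit on the reacting atoms? C8 is the methylene end of a double bond to C1, and C1 carries the oxazole ring through the ring carbon between oxygen and nitrogen. At the far end of the chain, C4 is a methyl group on C11, and H4 is one of its hydrogens. The reaction as drawn is `c1coc([C:1](=[CH2:8])/[CH:7]=[CH:10]\[CH:5]=[CH:11]/[CH3:4])n1>>c1coc(/[C:1]([CH3:8])=[CH:7]/[CH:10]=[CH:5]\[CH:11]=[CH2:4])n1`.

Which bonds change? The C4-H4 bond breaks and the H4-C8 bond forms. C1-C8 drops to a single bond, while C7-C1 rises to a double bond. Along the chain, C10-C7 and C11-C5 drop to single bonds, while C5-C10 and C4-C11 rise to double bonds.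

The step drawn here, read from left to right, is a [1,7]-sigmatropic hydrogen shift.

How high should the barrier be? The forecaster reasoned that no ions or radicals would form and that bond breaking and bond making would happen together. The forecaster pictured the cis central double bond bringing C4 and C8 close. It expected only mild help from the oxazole ring at the internal carbon C1.

Which side should lie lower? The forecaster reasoned that both sides were conjugated trienes with the same count of substituents. It expected the new trisubstituted alkene at C1 to help. It expected the new vinyl end to cost energy. The forecaster thought that twisting of the oxazole ring would cancel part of the gain. It concluded that the step should run downhill.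

Now the calculation speaks. Barriers are counted from the reactant at its lowest located minimum; unless something else is named they are given in electronic energy, in the gas phase, at ωB97M-V/def2-TZVP//B3LYP-D3(BJ)/def2-SVP. The hydrogen shift has a barrier in electronic energy above the reactant at its lowest located minimum at ωB97M-V/def2-TZVP//B3LYP-D3(BJ)/def2-SVP in the gas phase that comes to 24.6 kcal/mol. On the height of that saddle point, the blind forecast of 23.0 kcal/mol for the barrier in electronic energy above the reactant at its lowest located minimum at ωB97M-V/def2-TZVP//B3LYP-D3(BJ)/def2-SVP in the gas phase was 1.6 kcal/mol too low, which counts as a hit.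

What do the vibrations do to this figure? Zero-point energy leaves a barrier in electronic energy with zero-point energy above the reactant at its lowest located minimum at ωB97M-V/def2-TZVP//B3LYP-D3(BJ)/def2-SVP in the gas phase that comes to 22.3 kcal/mol. Enthalpy comes next, with a barrier in enthalpy above the reactant at its lowest located minimum at ωB97M-V/def2-TZVP//B3LYP-D3(BJ)/def2-SVP in the gas phase that comes to 21.3 kcal/mol.

The treatment of low modes after Grimme gives each vibration an entropy between that of a harmonic oscillator and that of a free rotor, closer to the rotor the softer the vibration, while zero-point energy and enthalpy stay harmonic. With that treatment the step has a barrier in free energy (low modes after Grimme, 1 atm) above the reactant at its lowest located minimum at ωB97M-V/def2-TZVP//B3LYP-D3(BJ)/def2-SVP in the gas phase that comes to 23.7 kcal/mol.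

Does the level of theory matter? Across the levels, the barrier in electronic energy above the reactant at its lowest located minimum in the gas phase, always with the saddle point and the minima on both sides as optimised at B3LYP-D3(BJ)/def2-SVP, comes to 17.2 kcal/mol at B3LYP-D3(BJ)/def2-SVP, 18.7 kcal/mol at B3LYP-D3(BJ)/6-31G(d), 22.0 kcal/mol at M06-2X/6-31G(d), 15.5 kcal/mol at PBE0-D3(BJ)/def2-SVP and 24.6 kcal/mol at ωB97M-V/def2-TZVP.

Solvent comes last. Going from the gas phase to the SMD (solvation model based on density) continuum model of acetonitrile at B3LYP-D3(BJ)/def2-SVP, in electronic energy, moves the barrier, counted from the reactant at its lowest located minimum, by 0.3 kcal/mol, which counts as about the same.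

Where does the step lead? The path ends with a -1.1 kcal/mol reaction energy in electronic energy between the minima at the two ends of the path at ωB97M-V/def2-TZVP//B3LYP-D3(BJ)/def2-SVP in the gas phase. The separate molecules show a -4.3 kcal/mol reaction energy in electronic energy between the separate, relaxed molecules of the two sides at ωB97M-V/def2-TZVP//B3LYP-D3(BJ)/def2-SVP in the gas phase. The blind forecast of -1.5 kcal/mol for the reaction energy in electronic energy between the separate, relaxed molecules of the two sides at ωB97M-V/def2-TZVP//B3LYP-D3(BJ)/def2-SVP in the gas phase was 2.8 kcal/mol too high.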